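`COC(=O)[N-:7]/[N+:4](C)=[N:3]/C.C[CH:1]=[CH2:2]`

Each member starts from a chain of three nitrogen atoms, N3, N4 and N7, and from propene. N3 and N4 each carry a methyl group, and N7 carries the group that varies. As drawn, N4 bears the positive formal charge and N7 the negative one. On propene, C1 bears the methyl group and C2 is the bare methylene end. The methoxycarbonyl member shows the arrangement: `COC(=O)[N-:7]/[N+:4](C)=[N:3]/C.C[CH:1]=[CH2:2]>>COC(=O)[N:7]1[N:4](C)[N:3](C)[CH2:2][C@@H:1]1C`.

Which bonds have to change? In all four members, N3-C2 forms and N7-C1 forms. N3-N4 drops to a single bond, and C2-C1 drops to a single bond. The drawn product of the methoxycarbonyl member, `COC(=O)[N:7]1[C@@H:1](C)[CH2:2][N:3](C)[N:4]1C`, holds a ring of five atoms: C1, C2, N3, N4 and N7. In that ring N7 sits between N4 and C1. The group on N7 therefore ends up next to the ring carbon that bears the methyl group of propene.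

Where do the members differ? Only in the group on N7, an atom that takes a new bond to C1. In the methoxycarbonyl member, `C/[N:3]=[N+:4](\C)[N-:7]C(=O)OC`, N7 is bonded directly to a carbonyl carbon that bears a methoxy group. The ethoxycarbonyl member, `CCOC(=O)[N-:7]/[N+:4](C)=[N:3]/C`, has an ethoxy group in that place. The trifluoroacetyl member, `C/[N:3]=[N+:4](\C)[N-:7]C(=O)C(F)(F)F`, also has a carbonyl carbon on N7, and here that carbon bears a trifluoromethyl group. These three form one group as drawn, with a carbonyl carbon directly on the reacting nitrogen. The (methoxycarbonyl)methyl member, `C/[N:3]=[N+:4](\C)[N-:7]CC(=O)OC`, is built differently: a methylene carbon lies between N7 and the ester group.

What would the structures lead one to expect for the barriers? The forecaster reasoned that a saturated carbon between N7 and the ester would keep the ester from conjugating with the nitrogen lone pair. The charge on N7 should then stay localized in the (methoxycarbonyl)methyl member. The forecaster expected that this member would need little distortion and would have the lowest barrier of the four. In the ethoxycarbonyl and methoxycarbonyl members the forecaster expected the negative charge to spread onto the carbonyl oxygen. Bond formation at N7 should then cost more, because that delocalization would have to be given up. Their two barriers should lie close to one another. The forecaster thought that the ethoxy group would release slightly more electron density toward the carbonyl, and that ethoxycarbonyl would come just below methoxycarbonyl. The forecaster argued that the trifluoromethyl group would make the carbonyl the strongest acceptor of the set. N7 should be the least nucleophilic in the trifluoroacetyl member, and its barrier should be the highest.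

How high are the barriers? Unless something else is named, an energy here is an electronic energy at ωB97M-V/def2-TZVP on geometries from B3LYP-D3(BJ)/def2-SVP in the gas phase, and a barrier is counted from the separated molecules.

Now the four barriers.

The blind forecast that the barriers would rise in the order the (methoxycarbonyl)methyl member, the ethoxycarbonyl member, the methoxycarbonyl member and the trifluoroacetyl member does not hold: in rising order of the barrier in electronic energy above the separated molecules at ωB97M-V/def2-TZVP//B3LYP-D3(BJ)/def2-SVP in the gas phase: the ethoxycarbonyl member, 11.0 kcal/mol, and the methoxycarbonyl member, 11.2 kcal/mol, about the same; the trifluoroacetyl member, 12.6 kcal/mol; the (methoxycarbonyl)methyl member, 25.4 kcal/mol. The spread comes out as a range of 14.4 kcal/mol between the lowest and the highest value of the barrier in electronic energy above the separated molecules at ωB97M-V/def2-TZVP//B3LYP-D3(BJ)/def2-SVP in the gas phase in the series.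

Does the reaction energy change from member to member as well? In rising order of the reaction energy in electronic energy between the separate, relaxed molecules of the two sides at ωB97M-V/def2-TZVP//B3LYP-D3(BJ)/def2-SVP in the gas phase: the ethoxycarbonyl member, -51.3 kcal/mol, and the trifluoroacetyl member, -50.6 kcal/mol, about the same; the methoxycarbonyl member, -42.2 kcal/mol; the (methoxycarbonyl)methyl member, -34.0 kcal/mol.

Where on the path does the transition state lie? For that question, bond orders are Wiberg bond orders in the IAO basis, at B3LYP-D3(BJ)/def2-SVP. The transition state is early in all four members.

How do the two new bonds stand there, one at a time? Turning to the bond at the methylene end of propene, in rising order of the share of its change in bond order that N3-C2 has made at the transition state: the (methoxycarbonyl)methyl member, 39%, and the ethoxycarbonyl member, 39%, and the methoxycarbonyl member, 39%, about the same; the trifluoroacetyl member, 45%.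

The bond at the carbon that bears the methyl group comes next. Here N7-C1 has covered 34% of the way to its product bond order at the transition state of the methoxycarbonyl member, and N7-C1 has covered 32% of the way to its product bond order at the transition state of the trifluoroacetyl member. For the remaining two, N7-C1 has covered 37% of the way to its product bond order at the transition state of the (methoxycarbonyl)methyl member, and N7-C1 has covered 34% of the way to its product bond order at the transition state of the ethoxycarbonyl member.

What does one figure per member say for both new bonds? Here the two forming bonds have made 37% of their change in bond order on average at the transition state of the methoxycarbonyl member, and the two forming bonds have made 39% of their change in bond order on average at the transition state of the trifluoroacetyl member. Then the two forming bonds have made 38% of their change in bond order on average at the transition state of the (methoxycarbonyl)methyl member, and the two forming bonds have made 37% of their change in bond order on average at the transition state of the ethoxycarbonyl member.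

How evenly do the two new bonds change? In rising order of the synchronicity at the transition state: the trifluoroacetyl member, 0.84; the ethoxycarbonyl member, 0.93, and the methoxycarbonyl member, 0.93, and the (methoxycarbonyl)methyl member, 0.97, about the same.

For two of the members, the two bonds can be set directly against each other. N3-C2 and N7-C1 are about equally far along at the transition state of the (methoxycarbonyl)methyl member, and at the transition state of the ethoxycarbonyl member, N3-C2 and N7-C1 are about equally far along.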